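`CS[C:7](=[S:2])[O:9][c:6]1ccccc1-c1ccc(Br)cc1>>CS[C:7]([S:2][c:6]1ccccc1-c1ccc(Br)cc1)=[O:9]`

`CS[C:7](=[S:2])[O:9][c:6]1ccccc1[N+](=O)[O-]>>CS[C:7]([S:2][c:6]1ccccc1[N+](=O)[O-])=[O:9]`

Read from left to right, both reactions drawn here are of one class: each is a 1,3 shift of an aryl group from oxygen to sulfur in O-aryl thiono compounds.

The 4-bromophenyl member and the nitro member share one core: a methylsulfanyl group that stays bonded to C7 throughout, and a benzene ring that holds C6. In each reactant, C7 is a thiocarbonyl carbon, double-bonded to S2 and single-bonded to O9, and O9 links C7 to the ring carbon C6. The drawn bond changes are the same in both reactions: C6-S2 forms and C6-O9 breaks, and the ring carbon C6 exchanges its oxygen for a sulfur. Within the chain S2, C7 and O9, C7-S2 drops to a single bond and O9-C7 rises to a double bond.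

The one group that differs stands on the ring carbon next to C6, the ortho position. In the 4-bromophenyl member, that carbon carries a second benzene ring, with a bromine atom at the position opposite its link to the ring of C6. In the nitro member, the same carbon carries a nitro group, bonded through its nitrogen atom, which has a formal positive charge; one of its two oxygen atoms has a formal negative charge. Each product has C7 as a carbonyl carbon, double-bonded to O9 and single-bonded to S2 and to the sulfur of the methylsulfanyl group. S2 is attached to C6 of the ring, which retains its ortho group.

The energies in both media rest on the geometries optimised in the gas phase; the barriers are given in electronic energy, all of them at B3LYP-D3(BJ)/def2-SVP; the zero of both barriers is the reactant at its lowest located minimum; at 1.0 kcal/mol or less a gap counts as too close to call. In the gas phase one finds a barrier of 40.8 kcal/mol for the 4-bromophenyl member and of 36.2 kcal/mol for the nitro member; the nitro member's is the lower by 4.6 kcal/mol. In a conductor-like polarizable continuum model of toluene, the 4-bromophenyl member has a barrier of 41.4 kcal/mol and the nitro member one of 36.1 kcal/mol, a gap of 5.3 kcal/mol with the nitro member as the lower. The 4-bromophenyl member's barrier moves by +0.6 kcal/mol from the gas phase to the conductor-like model of toluene, the nitro member's by -0.1 kcal/mol; taken as the nitro member's barrier less the 4-bromophenyl member's, the gap is -4.6 kcal/mol in the gas phase and -5.3 kcal/mol in the conductor-like model of toluene, a move of 0.7 kcal/mol. With 160 pairs of 145 reactions of this class counted, by size, the median move is 0.2 kcal/mol for a barrier and 0.1 kcal/mol for a gap, and eight gaps of ten move by 0.3 kcal/mol or less; the order that is called in the gas phase, in 41 pairs, stands in the conductor-like model of toluene in 33, is turned round in none and is too close to call in 8; the class's count takes in this pair too. For a further pair of this class, the gap in the conductor-like model of toluene is usually found within 0.3 kcal/mol of the gap in the gas phase; a single barrier is another matter: its median move, 0.2 kcal/mol, is at least twice the gap's, 0.1 kcal/mol; these numbers are on the change of medium alone, not on how true the continuum model is. This pair's own move of the gap, 0.7 kcal/mol, lies beyond the 0.3 kcal/mol that covers eight cases of ten; the order of the two holds, with the nitro member the lower in the gas phase as in the conductor-like model of toluene.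

How often such an estimate holds was counted on some computed cases of the class; for further cases it may hold less often.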